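Two bonds are at stake in `CC[C:3](=[O:5])[C@:2]([O-:4])([O:9]C)[CH:7]1CCC1>>CC[C@@:3]([O-:5])([C:2](=[O:4])[O:9]C)[CH:7]1CCC1`: C7-C3 forms and C2-C7 breaks. The step drawn here, read from left to right, is a 1,2-shift of a carbon group in the alkoxide adduct of an aliphatic 1,2-diketone, the migration step of the benzilic ester rearrangement. The group that moves is a four-membered carbon ring. It is attached through C7, which also carries one hydrogen. On the left, C2 holds C7, the negatively charged O4, the methoxy oxygen O9 and C3, while C3 holds an ethyl group and the doubly bonded O5. On the right, O4-C2 rises to a double bond, C3-O5 drops to a single bond, and the formal negative charge stands on O5. C2 has become the carbon of an ester group, and C3 bears the ring, the ethyl group, O5 and that ester group.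

The drawing settles nothing about the passage itself. Does C7 cross from C2 to C3 in one movement, or is there a stop on the way? And how long are the two bonds at the top of the path?

Is there a true saddle point at all? The optimised structure has a single imaginary frequency of 339i cm-1. Its geometry has C7-C3 at 2.21 Å and C2-C7 at 2.11 Å at the transition state. The two ends of the path give the scale: C2-C7 at 1.54 Å at the reactant end of the path and C7-C3 at 1.56 Å at the product end of the path.

Distances leave one question open: how far has each bond come in its own change? The charges are IAO charges and the bond orders are of Wiberg's kind, in the IAO basis, at B3LYP-D3(BJ)/ma-def2-SVP (with p functions on hydrogen). C2-C7 stands at 62% of its change in bond order at the transition state, and C7-C3 stands at 30% of its change in bond order. Is there a sequence along the path, then, and is there a stop? Along the path C2-C7 changes before C7-C3, and along the path the bonds change in one stage. Where does the top lie between the two ends? The saddle point is central, and on average the two forming and breaking bonds stand at 46% of their change in bond order at the transition state.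

What of the two carbon-oxygen bonds that the drawing changes? Here stand O4-C2 with a bond order of 1.44 and C3-O5 with a bond order of 1.48. Does C7 take on charge as it travels? The calculation has C7 with a charge of -0.12 e at the reactant end of the path and C7 with a charge of -0.20 e at the transition state.

That leaves the cost of the passage and the place where it ends. What follows is electronic energy at M06-2X/def2-TZVP on geometries from B3LYP-D3(BJ)/ma-def2-SVP (with p functions on hydrogen) in a conductor-like polarizable continuum model of water, with each barrier counted from the reactant at its lowest located minimum, wherever nothing else is named; the geometries were optimised in that medium too. The step has to pass a barrier that comes to 23.2 kcal/mol above the reactant at its lowest located minimum, in electronic energy at M06-2X/def2-TZVP//B3LYP-D3(BJ)/ma-def2-SVP (with p functions on hydrogen) in a conductor-like polarizable continuum model of water. Where does it finish? The calculation gives a -8.0 kcal/mol reaction energy between the reactant and the product, each at its lowest located minimum, in electronic energy at M06-2X/def2-TZVP//B3LYP-D3(BJ)/ma-def2-SVP (with p functions on hydrogen) in a conductor-like polarizable continuum model of water.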